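`CC(=O)OC[N+:3]([BH-:5](C)C)=[CH2:9]`

This case turns on a single group on nitrogen. Both reactants carry a boron atom, B5, and a methylene carbon, C9, on one nitrogen, N3. The acetoxymethyl member is `[CH2:9]=[N+:3](COC(C)=O)[BH-:5](C)C` and the (methoxycarbonyl)methyl member is `[CH2:9]=[N+:3](CC(=O)OC)[BH-:5](C)C`. B5 holds two methyl groups and the hydrogen H5, and C9 is drawn doubly bonded to N3, with a formal positive charge on N3 and a formal negative charge on B5. The reaction of the acetoxymethyl member, as drawn, is `CC(=O)OC[N+:3]([BH-:5](C)C)=[CH2:9]>>CC(=O)OC[N:3]([B:5](C)C)[CH3:9]`. H5 passes from boron to carbon: H5-C9 forms, B5-H5 breaks, C9-N3 drops to a single bond, and the formal charges are gone. The (methoxycarbonyl)methyl member has the same reacting atoms.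

The varied group is attached to N3, next to both atoms that exchange H5. In each member a methylene links that group to N3. In the acetoxymethyl group this methylene carries the oxygen of an acetate; in the (methoxycarbonyl)methyl group it carries the carbonyl carbon of a methyl ester.

What does this one change do to the barrier of the hydrogen shift? What does it do at the transition state, and where does the step end?

To set the terms, the level here is ωB97M-V/def2-TZVP//B3LYP-D3(BJ)/def2-SVP in the gas phase and the kind of energy electronic energy, save where another is named; a barrier is measured from the reactant at its lowest located minimum. In the calculation, from the acetoxymethyl member to the (methoxycarbonyl)methyl member the barrier in electronic energy above the reactant at its lowest located minimum at ωB97M-V/def2-TZVP//B3LYP-D3(BJ)/def2-SVP in the gas phase goes up by 2.2 kcal/mol, from 24.2 kcal/mol to 26.4 kcal/mol.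

Now the transition states themselves. For these structures, the bond orders are of Wiberg's kind, in the IAO basis and the charges are IAO charges, at B3LYP-D3(BJ)/def2-SVP. How far has H5-C9 come in each member? How far has B5-H5 gone, and what charge sits on B5, H5 and C9? Along the path, the transition state is early in both members. Bond by bond and atom by atom, the two members are about the same in the share of its change in bond order that H5-C9 has made, the share of its change in bond order that B5-H5 has made, the charge on B5, the charge on H5 and the charge on C9, all at the transition state.

The step ends at `CB(C)N(C)COC(C)=O` and `COC(=O)CN(C)B(C)C`, each with a neutral three-coordinate boron. For the step as a whole, the reaction energy in electronic energy between the reactant and the product, each at its lowest located minimum at ωB97M-V/def2-TZVP//B3LYP-D3(BJ)/def2-SVP in the gas phase for the acetoxymethyl member, -39.5 kcal/mol, is lower than that for the (methoxycarbonyl)methyl member, -37.0 kcal/mol.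

One comparison remains, from the geometry optimisations themselves: the barrier in electronic energy above the reactant at its lowest located minimum at B3LYP-D3(BJ)/def2-SVP in the gas phase for the (methoxycarbonyl)methyl member, 27.3 kcal/mol, is higher than that for the acetoxymethyl member, 25.4 kcal/mol.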